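At the reactant end of the path, before any bond has started to change, there are two ketenes, `O=C=CCl` and `CC(Cl)=C=O`. Each has a chain of three atoms, oxygen, carbon, carbon, joined by two double bonds. The change as drawn, with labels on the reacting atoms, is `O=[C:1]=[CH:9]Cl.CC(Cl)=[C:5]=[O:4]>>C/C(Cl)=[C:5]1/[C@H:9](Cl)[C:1](=O)[O:4]1`. As drawn, from left to right, this step is a [2+2] cycloaddition of two ketenes to a 4-alkylidene beta-lactone (the diketene type).

Take the ketene `O=[C:1]=[CH:9]Cl` to begin with. Its central carbon is C1, double-bonded to an oxygen that carries no label. Its end carbon is C9, which bears one hydrogen and one chlorine. Now the ketene `CC(Cl)=[C:5]=[O:4]`. Here the central carbon is C5 and the oxygen is O4. The end carbon of this molecule carries no label; it bears a methyl group and a chlorine, and it stands next to C5.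

Two bonds form. C9-C5 is a new carbon-carbon bond, joining the end carbon of one ketene to the central carbon of the other. C1-O4 is a new carbon-oxygen bond, joining the central carbon of that same ketene to the oxygen of the other. No bond breaks outright, and no atom leaves, so the product holds every atom of both ketenes. Two of the double bonds give way instead: C9-C1 drops to a single bond, and C5-O4 drops to a single bond. The double bond from C1 to its unlabelled oxygen stays as drawn, and so does the double bond from C5 to its unlabelled neighbour.

The product `C/C(Cl)=[C:5]1\[O:4][C:1](=O)[C@H:9]1Cl` holds a four-membered ring of three carbons and one oxygen. Going round it from the oxygen, the atoms are O4, C1, C9 and C5. C1 is now the carbonyl carbon of the lactone, bonded to O4 and C9. C9 keeps its hydrogen and its chlorine, and it now stands between C1 and C5 as a ring carbon with four different neighbours. C5 is bonded to O4 and C9 in the ring, and outside the ring it holds the double bond to the carbon with the methyl group and the other chlorine. So one chlorine sits directly on a reacting atom, C9, and the other sits one atom away from a reacting atom, C5. O4 bears nothing beyond its two ring bonds.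

Energies are electronic, at B3LYP-D3(BJ)/def2-SVP in the gas phase, counted from the complex of the two partners; how far a bond has come means the share made of its change in Wiberg bond order between the path's two ends. The barrier comes to 18.9 kcal/mol, the reaction energy to -34.6 kcal/mol. The saddle point has C9-C5 at 1.94 Å (bond order 0.44) and C1-O4 at 2.34 Å (bond order 0.12). On the mean the two forming bonds have come 28% of their way at the saddle point; the 251 steps of its class computed alike show a median of 33%, eight of ten between 26% and 44%: this step lies inside that span. Halved at the median of their reaction energies, -30.8 kcal/mol, these steps show a median of 28% at the saddle points of the more downhill half and of 39% in the other half: in this class the bonds have come less far at the saddle points of the more downhill steps; this step is of the more downhill half. Three classes computed alike, in the order of their median reaction energies, each with that median and with the median of how far the bonds have come at its saddle points: a Curtius rearrangement, 165 steps: -47.7 kcal/mol, 35%; this step's class, 251 steps: -30.8 kcal/mol, 33%; a Cope rearrangement, 509 steps: -2.0 kcal/mol, 49%. Over the steps of this step's class the bond in C9-C5's place is the further along at the saddle point in 97 of every 100, the one in C1-O4's place in 0; in 3 the two are level or no call can be made; in this step C9-C5 is the further along. On a next step of this step's class allow for 11 points to either side of the class's median: eight of ten or more of its steps lie within that; less far the more downhill that next step is. At the more reliable ωB97M-V/def2-TZVP the median reaction energy for the Curtius rearrangement would be about -56 kcal/mol in place of -47.7 kcal/mol.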